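Notes to self on a pair that differs in one group. The reactant of the methyl member is `C[C:4](C[C@H:6](C)[C:1](C)=O)=[O:9]`, that of the amino member `C[C:4](C[C@H:6](N)[C:1](C)=O)=[O:9]`. Both are diketones: C4 carries O9 as a ketone oxygen and a methyl group, C1 is the carbon of an acetyl group, and C6 is bonded to C1 directly and joined to C4 through one methylene carbon. C6 also carries the varied group, methyl or amino. The products are `C[C@@:4]1([O:9][C:1](C)=O)C[C@@H:6]1C` and `C[C@@:4]1([O:9][C:1](C)=O)C[C@@H:6]1N`. Setting reactant beside product: C6-C4 forms and gives a three-membered ring, C1-O9 forms and gives an acetate ester, C6-C1 breaks, and C4-O9 drops to a single bond. The four reacting atoms C6, C4, O9 and C1 make a ring of four at the transition state. The varied group stands on C6, an atom that takes part in one forming bond and in the breaking bond.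

What would one expect from the structures alone? The forecaster reasoned that everything apart from the group on C6 would be shared by the two members, so that any difference should come from what this group does for C6 at the transition state. It pictured C6 there as bonded only in part to both carbonyl carbons and short of electron density. A lone pair on nitrogen should feed such a centre, the forecaster argued, while a methyl group could offer only weak support. It thought that the N-H bonds of the amino group might also reach toward the acetyl oxygen and help polarise it. The amino member was therefore expected to have the lower barrier, by a clear margin and not a marginal one.

Now the energies, convention first: unless something else is named, an energy here is an electronic energy at B3LYP-D3/TZVP in the gas phase, and a barrier is counted from the reactant as the data set optimised it on its own. The energies are the RGD1 data set's own, at B3LYP-D3/TZVP; the set assigned each saddle point to its reaction with a trained classifier and reports no path followed from any of them at a DFT level; bond orders and charges are ours, at B3LYP-D3(BJ)/def2-SVP on the data set's geometries. For the effect of the exchange on C6, the calculation gives this result: the barrier in electronic energy at B3LYP-D3/TZVP in the gas phase (above the reactant as the data set optimised it on its own) of the amino member lies 2.6 kcal/mol below that of the methyl member. On which member comes out below: the blind forecast that the amino member would have the lower barrier holds: the barrier in electronic energy at B3LYP-D3/TZVP in the gas phase (above the reactant as the data set optimised it on its own) for the methyl member, 77.9 kcal/mol, is higher than that for the amino member, 75.3 kcal/mol. On the size of the gap: the blind forecast of 4.0 kcal/mol for the gap by which the amino member would lie below the other, both barriers taken in electronic energy at B3LYP-D3/TZVP in the gas phase (above the reactant as the data set optimised it on its own), came out 1.4 kcal/mol too large, which counts as a hit.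

Next, the two product sides: the reaction energy in electronic energy at B3LYP-D3/TZVP in the gas phase (between the molecules of the two sides, each as the data set optimised it on its own) for the methyl member, 14.8 kcal/mol, and that for the amino member, 15.3 kcal/mol, are about the same.

Then the saddle points themselves. A note on terms: bond orders are Wiberg bond orders in the IAO basis, at B3LYP-D3(BJ)/def2-SVP on the data set's geometries. The varied group stands on C6. The bond to ask about next is C6-C4, the ring-closing one, where the calculation finds that the share of its change in bond order that C6-C4 has made at the transition state of the amino member, 30%, is smaller than that at the transition state of the methyl member, 38%. For the remaining quantities, the two members are about the same in the mean share of their change in bond order that the three forming and breaking bonds have made, the share of its change in bond order that C1-O9 has made and the share of its change in bond order that C6-C1 has made, all at the transition state. On position, the transition state is central in both members. On how evenly the bonds change, the synchronicity at the transition state of the methyl member, 0.86, is larger than that at the transition state of the amino member, 0.80.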